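In the reactant `C[C:7](C)=[C:4](C)[C@H:9](C)[O:1]O`, C9 carries a hydrogen, a methyl group and the hydroperoxy group, bound through O1. Next to it stands C4 with one methyl group, and C4 is doubly bonded to C7, which carries two methyl groups. The step is `C[C:7](C)=[C:4](C)[C@H:9](C)[O:1]O>>C[C:7](C)([O:1]O)/[C:4](C)=[CH:9]\C`. C7-O1 forms and C9-O1 breaks, while C4-C7 drops to a single bond and C9-C4 rises to a double bond. At the transition state the reacting atoms form a ring of four atoms.

From these structures one would expect O1 to gain useful overlap with C7 only once C9-O1 had been stretched a long way. The saddle point should then resemble an allyl fragment weakly held to a hydroperoxyl fragment. The forecaster reasoned that the methyl groups on the allyl carbons should stabilise that fragment and keep the barrier in bounds, but the cost of nearly severing a carbon-oxygen bond should remain. The forecaster concluded that the breaking of C9-O1 should run ahead of the forming of C7-O1. The path should therefore be a stretch-then-capture sequence in two stages through one transition state. The forecaster judged that a tetrasubstituted alkene and a secondary hydroperoxide should roughly balance a trisubstituted alkene and a tertiary hydroperoxide. The transition state should therefore sit midway in geometry between the two ends of the path.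

For the path, energies are given in electronic energy at B3LYP-D3(BJ)/def2-SVP in the gas phase, unless something else is named, and a barrier is counted from the minimum at the reactant end of the path. Throughout, the charges are IAO charges and the bond orders are of Wiberg's kind, in the IAO basis. The two bonds to watch are C7-O1 and C9-O1. At 1% of the stretch of the path in which the bonds change the electronic energy at B3LYP-D3(BJ)/def2-SVP in the gas phase is 28.0 kcal/mol above the minimum at the reactant end of the path, with C7-O1 at 2.43 Å (bond order 0.05), C9-O1 at 1.52 Å (0.87).

Where does the transition state lie? The transition state lies at 44% of the stretch of the path in which the bonds change. The blind forecast that the transition state would be central holds: judged by how far the bond changes have come at the transition state, 48% on average (under 40% early, over 60% late), the transition state is central; the per cent of the stretch says where it lies on the way, which is another measure. The climb to this saddle point comes out as a barrier of 57.1 kcal/mol in electronic energy above the minimum at the reactant end of the path at ωB97M-V/def2-TZVP//B3LYP-D3(BJ)/def2-SVP in the gas phase. The path's own energies give a barrier of 51.5 kcal/mol in electronic energy above the minimum at the reactant end of the path at B3LYP-D3(BJ)/def2-SVP in the gas phase. The blind forecast of 36.0 kcal/mol for the barrier in electronic energy above the minimum at the reactant end of the path at B3LYP-D3(BJ)/def2-SVP in the gas phase came out 15.5 kcal/mol too low.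

Do C9-O1 and C7-O1 change together or one after the other? The blind forecast that C9-O1 would change before C7-O1 along the path holds: along the path C7-O1 lags behind C9-O1. C9-O1 reaches half of its change at 34% of the stretch of the path in which the bonds change, and C7-O1 reaches half of its change at 61% of that stretch. As for the shape of the path, the blind forecast that the path would run in two stages does not hold: along the path the bonds change in one stage.

Attention returns to O1 and its bonds to C7 and C9. At 100% of the stretch of the path in which the bonds change the electronic energy at B3LYP-D3(BJ)/def2-SVP in the gas phase is 21.8 kcal/mol above the minimum at the reactant end of the path, with C7-O1 at 1.56 Å (bond order 0.84), C9-O1 at 2.56 Å (0.03). The point at 100% of that stretch is not the path's end: its energy stands 21.8 kcal/mol above the minimum at the product end of the path. The step has a reaction energy in electronic energy between the minima at the two ends of the path at B3LYP-D3(BJ)/def2-SVP in the gas phase that comes to 0.0 kcal/mol.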